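`CCC(=O)c1ccc[c:3]([N+:1]#[C-:2])c1`

Two bonds are at stake, C3-C2 and C3-N1, in the reaction as drawn: `CCC(=O)c1ccc[c:3]([N+:1]#[C-:2])c1>>CCC(=O)c1ccc[c:3]([C:2]#[N:1])c1`. The step drawn here, read from left to right, is a rearrangement of an isocyanide to a nitrile. On the left stands `[C-:2]#[N+:1][c:3]1cccc(C(=O)CC)c1`, a ketone with an ethyl group on one side of its carbonyl carbon and a benzene ring on the other. The same ring carries an isocyano group meta to that carbonyl carbon, and the ring atom bearing this group is C3. Each of the two ring neighbours of C3 is a carbon bearing one hydrogen. Within the isocyano group, C3 is bonded to N1, and N1 is triple-bonded to the terminal atom C2. N1 bears a formal positive charge and C2 a formal negative charge. On the right stands `CCC(=O)c1ccc[c:3]([C:2]#[N:1])c1`, a ketone whose ring carries a cyano group at that same meta position. The new bond C3-C2 joins the ring directly to C2, and C3-N1 is lost. C2 now stands between C3 and N1, and N1 is the terminal atom, triple-bonded to C2. The product carries no formal charges. Reactant and product are isomers, each neutral overall. Electronic energies in the gas phase are used throughout; the two levels differ in how the energy is computed, not in the structures: the geometries are those of B3LYP-D3(BJ)/def2-SVP; each reaction energy is taken between the reactant and the product, each at its lowest located minimum. This step's reaction energy reads -19.2 kcal/mol at B3LYP-D3(BJ)/def2-SVP and -19.7 kcal/mol at ωB97M-V/def2-TZVP, a shift of -0.5 kcal/mol. In this class, with 192 steps counted, the shift has a median of -0.5 kcal/mol, eight of ten from -0.6 kcal/mol to -0.3 kcal/mol; this step is among those counted and lies inside that span. Given a further step of the class, take 0.5 kcal/mol off the value at B3LYP-D3(BJ)/def2-SVP, and the result estimates that step's reaction energy at ωB97M-V/def2-TZVP; 0.2 kcal/mol is the margin (how far that span reaches from its median); it is the shift's spread that the margin measures: how near either level comes to the true value is another matter. On this step -19.2 kcal/mol less 0.5 kcal/mol gives -19.7 kcal/mol, which is the value computed at ωB97M-V/def2-TZVP to the tenth.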